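How high is the barrier of the step `COC(=O)[c:8]1o[cH:4][cH:7][cH:9]1.COC(=O)C[CH:3]=[O:6]>>COC(=O)C[C@@H:3]1[C@@:8]2(C(=O)OC)O[C@H:4]([CH:7]=[CH:9]2)[O:6]1`, and how far does that number differ between levels of theory once the saddle point has been located?

The ring in which the bonds change has six atoms at the saddle point, C8, C9, C7, C4, O6 and C3, and the transition state is endo. In the five-membered ring of `COC(=O)[c:8]1[cH:9][cH:7][cH:4]o1`, the ring oxygen joins C8 and C4, and C8 also carries the ester group. In the aldehyde `COC(=O)C[CH:3]=[O:6]`, C3 carries the methylene that leads to the second ester group, and O6 is the carbonyl oxygen. Two bonds form: C8-C3 and C4-O6. C3-O6, C8-C9 and C7-C4 each drop to a single bond, and C9-C7 rises to a double bond. The ring oxygen stays as a bridge between C8 and C4.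

As drawn, from left to right, this step is a hetero-Diels-Alder reaction of a diene with a heterodienophile.

The saddle point and the minima on both sides were optimised at B3LYP-D3(BJ)/def2-SVP in gas phase, and each other level is a single point on those geometries. What barrier and reaction energy does the level of the optimisation give? What becomes of them with another basis set, and then with another functional? Does the reaction energy keep its sign at all four levels?

Unless something else is named, an energy here is an electronic energy at B3LYP-D3(BJ)/def2-SVP in the gas phase and a barrier is counted from the separated molecules.

For the saddle point, the calculation gives a barrier that comes to 19.3 kcal/mol in electronic energy above the separated molecules at B3LYP-D3(BJ)/def2-SVP in the gas phase. The whole step carries a reaction energy of 5.3 kcal/mol in electronic energy between the separate, relaxed molecules of the two sides at B3LYP-D3(BJ)/def2-SVP in the gas phase.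

Keeping the functional and changing the basis set, the first single point yields a barrier that comes to 18.7 kcal/mol in electronic energy above the separated molecules at B3LYP-D3(BJ)/6-31G(d)//B3LYP-D3(BJ)/def2-SVP in the gas phase. For the whole step it has a reaction energy of 4.1 kcal/mol in electronic energy between the separate, relaxed molecules of the two sides at B3LYP-D3(BJ)/6-31G(d)//B3LYP-D3(BJ)/def2-SVP in the gas phase. With B3LYP-D3(BJ)/def2-SVP as the reference, B3LYP-D3(BJ)/6-31G(d)//B3LYP-D3(BJ)/def2-SVP moves the barrier, counted from the separated molecules, by no more than 0.6 kcal/mol, in electronic energy in the gas phase: the two values count as about the same.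

Next comes the other functional, on the basis set of the optimisation, with a barrier that comes to 15.8 kcal/mol in electronic energy above the separated molecules at PBE0-D3(BJ)/def2-SVP//B3LYP-D3(BJ)/def2-SVP in the gas phase. The step as a whole here has a reaction energy of -1.7 kcal/mol in electronic energy between the separate, relaxed molecules of the two sides at PBE0-D3(BJ)/def2-SVP//B3LYP-D3(BJ)/def2-SVP in the gas phase. With B3LYP-D3(BJ)/def2-SVP as the reference, PBE0-D3(BJ)/def2-SVP//B3LYP-D3(BJ)/def2-SVP gives a barrier, counted from the separated molecules, that is 3.5 kcal/mol lower, in electronic energy in the gas phase.

The last single point keeps this functional, changes the basis set once again and delivers a barrier that comes to 20.3 kcal/mol in electronic energy above the separated molecules at PBE0-D3(BJ)/def2-TZVP//B3LYP-D3(BJ)/def2-SVP in the gas phase. It closes the series with a reaction energy of 2.8 kcal/mol in electronic energy between the separate, relaxed molecules of the two sides at PBE0-D3(BJ)/def2-TZVP//B3LYP-D3(BJ)/def2-SVP in the gas phase.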